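Student: How high is the barrier when these two molecules close a ring, and what does the transition state look like?

Tutor: Let me begin with what a forecaster thought who had only the drawn structures to go on. The forecaster thought of a cycloaddition in which a four-carbon unit adds across a carbon-carbon double bond. It reasoned that the two carbonyl groups beside that double bond pull electron density away from it, so the barrier should come out low for a reaction of this kind. The forecaster argued that the methyl group makes the neighbouring chain end the more nucleophilic one. It reasoned that the ring partner is symmetric, so the two new bonds should differ only mildly in length at the transition state. The bond from the methyl-bearing side was expected to be the somewhat shorter of the two. Both were expected to stay long compared with a finished single bond. The forecaster concluded that the transition state would be early.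

Now let us walk through the structures ourselves. The whole reaction is `C[C:3]([CH:7]=[CH2:6])=[CH2:8].O=C1NC(=O)[CH:1]=[CH:9]1>>C[C:3]1=[CH:7][CH2:6][C@@H:9]2C(=O)NC(=O)[C@@H:1]2[CH2:8]1`. To fix the names, partner A is `[CH2:6]=[CH:7][C:3](=[CH2:8])C`, which bears C3, C6, C7 and C8, and partner B is `O=C1[CH:9]=[CH:1]C(=O)N1`, which bears C1 and C9. In partner A the chain runs from C6 through C7 and C3 to C8, and the methyl group stands on C3. In partner B the atoms C1 and C9 share a double bond inside a five-membered ring, each next to a carbonyl group. Two bonds form: C6-C9 closes at one end of the chain and C8-C1 closes at the other end. In the drawn product C6-C7 drops to a single bond, C3-C8 drops to a single bond and C9-C1 drops to a single bond, while C7-C3 rises to a double bond. The product `CC1=CC[C@@H]2C(=O)NC(=O)[C@@H]2C1` holds a new six-membered ring joined to the five-membered one. The path treated here is the exo one, and at the saddle point the reacting atoms form a ring of six atoms.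

What about the course of the path? In the calculation the path runs in one stage, and along the path C8-C1 and C6-C9 change together. The saddle point carries a single imaginary frequency of 447i cm-1.

Next comes the geometry, one bond at a time. The optimised saddle point has a C6-C9 distance of 2.30 Å at the transition state. On this length, the forecast of 2.28 Å for C6-C9 was 0.02 Å too short, which counts as a hit. The other end of the chain shows a C8-C1 distance of 2.26 Å. The forecast of 2.20 Å for C8-C1 was 0.06 Å too short, which counts as a hit. For scale, the finished ring has a C6-C9 distance of 1.54 Å at the product end of the path and a C8-C1 distance of 1.54 Å.

Only now do we need energies, and a convention goes with them: the level is PBE0-D3(BJ)/def2-TZVP//B3LYP-D3(BJ)/def2-SVP in the gas phase and the energies are given in electronic energy, unless something else is named; a barrier is counted from the separated molecules. The cost of bending the two molecules can be split up, and the electronic distortion energy of partner A at B3LYP-D3(BJ)/def2-SVP in the gas phase, 18.2 kcal/mol, is larger than that of partner B, 8.3 kcal/mol. Against that cost stands an electronic interaction energy of -17.6 kcal/mol between the two distorted partners at the transition state at B3LYP-D3(BJ)/def2-SVP in the gas phase. The overall step comes with a reaction energy of -52.4 kcal/mol in electronic energy between the separate, relaxed molecules of the two sides at PBE0-D3(BJ)/def2-TZVP//B3LYP-D3(BJ)/def2-SVP in the gas phase. The climb itself depends on the method chosen, for instance a 12.0 kcal/mol barrier in electronic energy above the separated molecules at B3LYP-D3(BJ)/def2-TZVP//B3LYP-D3(BJ)/def2-SVP in the gas phase. The value that answers your question is a 9.5 kcal/mol barrier in electronic energy above the separated molecules at PBE0-D3(BJ)/def2-TZVP//B3LYP-D3(BJ)/def2-SVP in the gas phase. As for that barrier, the blind forecast of 13.5 kcal/mol for the barrier in electronic energy above the separated molecules at PBE0-D3(BJ)/def2-TZVP//B3LYP-D3(BJ)/def2-SVP in the gas phase was 4.0 kcal/mol too high.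

Where on the path does the saddle point lie? For that question we need one more convention: the charges are IAO charges and the bond orders are of Wiberg's kind, in the IAO basis, at B3LYP-D3(BJ)/def2-SVP. Counted that way, C6-C9 has covered 31% of the way to its product bond order at the transition state, and C8-C1 has covered 34% of the way to its product bond order. The calculation also reports that on average the two forming bonds stand at 33% of their change in bond order. Regarding the position of the saddle point along the path, the blind forecast that the transition state would be early holds: the transition state is early.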